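`FC(F)[C:1]#[N+:6][S-:8].COC(=O)[C:9](SC)=[CH2:4]`

Both reactions start from the same molecule, `[CH2:4]=[C:9](SC)C(=O)OC`, whose C9 carries the ester group and the methylthio group and whose C4 is the methylene end of the double bond. In both, the other reactant has the same three-atom chain: C1 triple-bonded to N6, with S8 on N6. The same four bonds change. C1-C9 forms and S8-C4 forms, C9-C4 drops to a single bond, and C1-N6 goes from triple as drawn to double as drawn. Each product, such as `COC(=O)[C@@:9]1(SC)[CH2:4][S:8][N:6]=[C:1]1C(F)F`, holds a five-membered ring.

One thing differs: the group on C1. The reactant `FC(F)[C:1]#[N+:6][S-:8]` carries a difluoromethyl group there, and the reactant `N#CC[C:1]#[N+:6][S-:8]` carries a cyanomethyl group. C1 gains a bond to C9, and the varied group stands directly on C1. S8, an atom of the other new bond, is two bonds away from C1 through N6. What does this exchange do to the barrier? Does it reach both new bonds, or only the one at C1? Does the charge on C1 respond? Where does the step end in each member?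

Now the energies. The level is ωB97M-V/def2-TZVP//B3LYP-D3(BJ)/def2-SVP in the gas phase and the energies are given in electronic energy, unless something else is named; a barrier is counted from the separated molecules. In the calculation, from the cyanomethyl member to the difluoromethyl member the barrier in electronic energy above the separated molecules at ωB97M-V/def2-TZVP//B3LYP-D3(BJ)/def2-SVP in the gas phase goes up by 2.4 kcal/mol, from -2.1 kcal/mol to 0.3 kcal/mol.

The two transition states come next. By bond order is meant the Wiberg bond order in the IAO basis, by charge the IAO charge, at B3LYP-D3(BJ)/def2-SVP. The transition state is early in both members. How long is C1-C9 in each member, the bond at the varied group, and how long is S8-C4, two bonds along the chain from C1? Across the two optimised structures, the two members are about the same in the C1-C9 distance, the S8-C4 distance, the charge on S8, the charge on C9 and the charge on C4, all at the transition state.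

C1 remains, the atom that bears the varied group. What charge sits there? Here the charge on C1 at the transition state of the cyanomethyl member, 0.14 e, is more positive than that at the transition state of the difluoromethyl member, 0.08 e.

Then the end of the step. For the two products, the reaction energy in electronic energy between the separate, relaxed molecules of the two sides at ωB97M-V/def2-TZVP//B3LYP-D3(BJ)/def2-SVP in the gas phase for the difluoromethyl member, -55.5 kcal/mol, is higher than that for the cyanomethyl member, -57.1 kcal/mol.

For comparison with that opening difference in barrier, the barrier in electronic energy above the separated molecules at B3LYP-D3(BJ)/def2-SVP in the gas phase for the difluoromethyl member, -4.0 kcal/mol, is higher than that for the cyanomethyl member, -6.9 kcal/mol.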